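In `CC(C)(C1CC1)[C:1]#[CH:7].C1CO[BH:5]O1>>CC(C)(C1CC1)[C:1](=[CH2:7])[B:5]1OCCO1`, the bonds that have to form are C1-B5 and C7-H5, and the one that has to break is B5-H5. The step drawn here, read from left to right, is a hydroboration of an alkyne by a free monomeric borane, boron and hydrogen adding to one side over four centres.

The alkyne `[CH:7]#[C:1]C(C)(C)C1CC1` has its triple bond between C1 and C7. C7 is the terminal carbon and bears one hydrogen. C1 is joined to a quaternary carbon, which holds two methyl groups and a cyclopropyl ring. The borane `[BH:5]1OCCO1` is a five-membered ring of boron, two oxygens and two methylene carbons. B5 has three neighbours: the two ring oxygens and H5. The two ends of the new pair of bonds thus lie on neighbouring carbons, with boron going to the substituted carbon C1 and hydrogen to the terminal carbon C7. In the product `[CH2:7]=[C:1]([B:5]1OCCO1)C(C)(C)C1CC1`, the triple bond between C1 and C7 has become a double bond. C1 now bears the boron ring and the quaternary carbon, and C7 is a methylene end carrying the former H5 and its original hydrogen.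

The geometries come from B3LYP-D3(BJ)/def2-SVP; the barriers, electronic energies in the gas phase, count from the separated molecules. -1.0 kcal/mol: by so much this step's barrier moves from M06-2X/def2-TZVP, 34.7 kcal/mol, to ωB97M-V/def2-TZVP, 33.7 kcal/mol. The median move among 126 steps of its class computed alike is -0.7 kcal/mol; eight of ten are found in the span from -1.6 kcal/mol to -0.2 kcal/mol: this step lies inside that span. The median move of the class, -0.7 kcal/mol, falls short of the allowance in size, so the allowance weighs more; for a next step of this class computed alike, add the class's median to its barrier at M06-2X/def2-TZVP and allow 0.9 kcal/mol either way for the barrier at ωB97M-V/def2-TZVP: eight of ten or more of the steps counted came within the allowance. Taken as it is, this step's barrier at M06-2X/def2-TZVP misses the one at ωB97M-V/def2-TZVP by 1.0 kcal/mol; once the median is added the distance is 0.3 kcal/mol (the sum: 34.0 kcal/mol): within the allowance. The 126 steps counted include this step.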